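`C[C:4]1(C)[C:1](=O)[O:2][C@@H:7]1c1ccoc1`

To see which bonds at C1, O2, C4 and C7 have to be made and broken, start from the drawing: `C[C:4]1(C)[C:1](=O)[O:2][C@@H:7]1c1ccoc1>>C[C:4](C)=[CH:7]c1ccoc1.O=[C:1]=[O:2]`. The step drawn here, read from left to right, is a loss of carbon dioxide from a beta-lactone ([2+2] cycloreversion to an alkene).

On the left stands a single molecule, `C[C:4]1(C)[C:1](=O)[O:2][C@@H:7]1c1ccoc1`, built around a four-membered lactone ring. In that ring, C1 is the carbonyl carbon and O2 is the ring oxygen. C4 is the ring carbon with two methyl groups and no hydrogen. C7 is the ring carbon with one hydrogen and a furan ring, attached through a furan carbon that is not bonded to the furan oxygen. C7 is also the one stereocentre in the drawing.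

On the right stand two molecules. One is the alkene `C[C:4](C)=[CH:7]c1ccoc1`, which holds C4 and C7, and the other is carbon dioxide, `O=[C:1]=[O:2]`, which holds C1 and O2. The bond C4-C1 breaks. The bond C7-O2 breaks. No bond forms between two atoms that were unconnected on the left. C4-C7 rises to a double bond, with the two methyl groups on C4 and the hydrogen and furan ring on C7. O2-C1 rises to a double bond as well, and the unlabelled carbonyl oxygen on C1 becomes the second oxygen of carbon dioxide. The alkene has no stereocentre as drawn, and its two methyl groups are alike, so it has no cis or trans form.

Throughout this class one molecule becomes two; a reaction energy here is the product side's energy less the reactant side's, taken between the separate, relaxed molecules of the two sides; energies, geometries and harmonic frequencies alike come from B3LYP-D3(BJ)/def2-SVP, gas phase; 298.15 K, every species an ideal gas at 1 atm. A correction of -14.1 kcal/mol leads from this step's reaction energy of -11.6 kcal/mol in electronic energy to -25.7 kcal/mol in free energy. By itself the entropy term is -12.3 kcal/mol: each of the two products has translation and rotation of its own, where the one reactant had a single share; beside the entropy term stands -1.8 kcal/mol of zero-point energy and thermal enthalpy. Over 8,144 computed steps of every class in which one molecule becomes two (up to 24 non-hydrogen atoms), the middle one of the corrections is -15.1 kcal/mol; four in five stay between -17.1 kcal/mol and -13.3 kcal/mol; for a step whose class is not counted, that gives: electronic reaction energy less 15.1 kcal/mol, margin 2.0 kcal/mol. That margin comes from the steps counted, most of which lose a small molecule, and does not hold for every class: many steps that split a molecule take off about 18 kcal/mol. Counting this class alone, 172 steps give a median correction of -13.4 kcal/mol, four in five between -14.3 kcal/mol and -13.1 kcal/mol; this step lies inside that range. To estimate the reaction energy in free energy of a further step of this class, take 13.4 kcal/mol off its electronic reaction energy and allow 0.9 kcal/mol, as far as that range reaches from the median; the margins told here describe the correction's spread, not the reaction energy's accuracy. For this step the coarser estimate is -26.7 kcal/mol, the computed value -25.7 kcal/mol: 1.0 kcal/mol away, inside the coarser rule's margin of 2.0 kcal/mol. With the class known, -11.6 kcal/mol less 13.4 kcal/mol comes to -25.0 kcal/mol, which leaves 0.7 kcal/mol to the computed -25.7 kcal/mol, inside the class's margin of 0.9 kcal/mol; on this step the class's rule is the closer of the two.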